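`C/[N+:6]([CH2-:8])=[CH:4]\C#N.FC(F)(F)C(F)(F)[CH:5]=[CH2:7]`

The question asks which bonds change when a cyano-bearing azomethine ylide adds to a pentafluoroethyl alkene, and how high the barrier of that step is.

The ylide has three groups on its nitrogen N6: a methyl group, the methylene end C8, and the carbon C4, which bears the cyano group. As drawn, N6 has a formal positive charge and a double bond to C4, and C8 has the formal negative charge. The alkene has a methylene end C7 and a carbon C5, which bears the pentafluoroethyl group. The whole reaction, with these labels, is `C/[N+:6]([CH2-:8])=[CH:4]\C#N.FC(F)(F)C(F)(F)[CH:5]=[CH2:7]>>C[N:6]1[CH2:8][C@@H:5](C(F)(F)C(F)(F)F)[CH2:7][C@@H:4]1C#N`.

Each end of the ylide meets one end of the alkene. C4, the carbon with the cyano group, is joined to C7, the methylene end, and C4-C7 forms. C8 is joined to C5, the carbon with the pentafluoroethyl group, and C8-C5 forms. Two bonds form in this one step, and none breaks as drawn. C7-C5 drops to a single bond, and the double bond that the ylide has at its nitrogen is a single bond in the product. The product is a pyrrolidine, a five-membered ring of N6, C8, C5, C7 and C4. The methyl group stays on N6. The cyano group stays on C4 and the pentafluoroethyl group on C5, and C7 stands between these two carbons in the ring. Both C4 and C5 are stereocentres in the product. The transition state of this step has the exo shape.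

Energies are electronic, at B3LYP-D3(BJ)/def2-SVP; the barrier is counted from the complex of the two partners; each number in a solvent rests on single points at the gas-phase geometries and is set against the gas phase; 0.5 kcal/mol or less counts as about the same.

The calculation gives this step, through its exo transition state, a barrier of 1.4 kcal/mol in the gas phase.

Acetonitrile raises the barrier by 0.9 kcal/mol in the conductor-like model and raises it by 0.9 kcal/mol in SMD.

Toluene raises the barrier by 0.5 kcal/mol in the conductor-like model and raises it by 0.5 kcal/mol in SMD: both count as about the same as in the gas phase.

Acetonitrile and toluene leave the barrier about where the other does, 0.4 kcal/mol apart, both in the conductor-like model.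

Charges are IAO charges.

The labelled atoms are N6, the ylide nitrogen, with C4 and C8, the two carbons on it, and C5 and C7, the two carbons of the alkene: C4-C7 and C8-C5 form, and C7-C5 drops to a single bond.

At the transition state the labelled atoms bear about as much charge, signs aside, as at the reactant end of the path.

Take 100 steps computed alike whose labelled atoms bear about as much charge, signs aside, at the transition state: acetonitrile in the conductor-like model lowers the barrier in 48 of them, leaves it about the same in 35 and raises it in 17; this step is among the 17 with the higher barrier; in SMD acetonitrile raises this step's barrier.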